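Take the bonds that have to change in `O=[N+]([O-])[C:3]1=[C:9](Cl)[C@H:2]2CC[C@@H:7]1[C:5]2=[O:1]>>[O+:1]#[C-:5].O=[N+]([O-])[C:3]1=[CH:7]CC[CH:2]=[C:9]1Cl`, and you find two that break: C2-C5 and C7-C5. No connection appears between atoms that start out unbonded. All the other changes are changes of bond order, so let us walk round the drawing.

What is the reactant? Read `[O:1]=[C:5]1[C@H:7]2CC[C@@H:2]1[C:9](Cl)=[C:3]2[N+](=O)[O-]` as a six-membered carbon ring: C2, C9, C3, C7 and two methylene carbons. Across that ring, C5 spans C2 and C7 as a one-atom bridge, and C5 carries O1 as a ketone. C3 bears a nitro group, C9 bears a chlorine, and these two carbons share the one double bond of the ring.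

What happens once both bonds at C5 are gone? C5 and O1 depart as carbon monoxide, `[C-:5]#[O+:1]`. C5-O1 rises to a triple bond, and the drawing puts a formal positive charge on O1 and a formal negative charge on C5.

And the remaining ring? C2 and C7 each give up a bond to C5. C2-C9 rises to a double bond, C3-C7 rises to a double bond, and C9-C3 drops to a single bond. The six-membered ring stays intact as the diene `O=[N+]([O-])[C:3]1=[CH:7]CC[CH:2]=[C:9]1Cl`, where C9-C3 joins the two double bonds. The nitro group stays on C3, the chlorine stays on C9, and the two methylene carbons still link C2 and C7.

So one molecule gives two, and all six of these bond changes belong to the same step. How high is the barrier for it?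

Energies are electronic, at B3LYP-D3(BJ)/def2-SVP; the barrier is counted from the minimum at the reactant end of the path; each number in a solvent rests on single points at the gas-phase geometries and is set against the gas phase; 0.5 kcal/mol or less counts as about the same. The calculation gives the step a barrier of 33.8 kcal/mol in the gas phase. In acetonitrile the conductor-like model raises the barrier by 1.0 kcal/mol and SMD raises it by 2.2 kcal/mol. In toluene the conductor-like model raises the barrier by 0.6 kcal/mol and SMD raises it by 1.7 kcal/mol. Between the two solvents in the conductor-like model the barrier differs by 0.4 kcal/mol, which counts as about the same. The charges are IAO charges. The labelled atoms are the bridge carbon C5, its oxygen O1, the bridgehead carbons C2 and C7, and the ring carbons C3 and C9, and at them C2-C5 and C7-C5 break, C5-O1 rises to a triple bond, C2-C9 and C3-C7 rise to double bonds, and C9-C3 drops to a single bond. Signs aside, the labelled atoms bear 0.39 e less charge at the transition state than at the reactant end of the path. In every 100 steps computed alike whose labelled atoms bear over 0.10 e less charge, signs aside, at the transition state, acetonitrile in the conductor-like model lowers the barrier in 31, raises it in 34 and leaves it about the same in 35: this step belongs to the 34 with the higher barrier; in SMD acetonitrile raises this step's barrier.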